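What happens to this bicyclic lactone along its reaction path, and how high is the climb?

Read the drawing `COC(=O)[C@@:1]12C[C@@H](CC#N)[C@@H:9]([CH:6]=[CH:4]1)[O:8][C:5]2=O>>COC(=O)[C:1]1=[CH:4][CH:6]=[CH:9][C@H](CC#N)C1.O=[C:5]=[O:8]` atom by atom. C1 carries the ester group and is bonded to C4, to a methylene carbon and to the lactone carbonyl carbon C5. C9 carries the lactone oxygen O8 and is bonded to C6. The next ring carbon beyond C9 bears a cyanomethyl group. C4 and C6 are the two alkene carbons. The carbon skeleton of the reactant is a six-membered ring, and the lactone bridge spans it.

The step drawn here, read from left to right, is a retro-Diels-Alder loss of carbon dioxide from the bicyclic adduct of a 2-pyrone and an alkene.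

In the drawing, C1-C5 breaks and C9-O8 breaks. C1-C4 rises to a double bond, C6-C9 rises to a double bond, C5-O8 rises to a double bond, and C4-C6 drops to a single bond.

From these structures one would expect a single concerted passage with no intermediate. The forecaster reasoned that the two breaking bonds were chemically different, so the passage should be uneven. It reasoned that C9-O8 should lengthen ahead of C1-C5. The forecaster argued that O8 could carry developing negative charge and that any positive character on C9 would be delocalised by the neighbouring alkene. It thought that a carbon-carbon bond would be stiffer. The forecaster assumed that a conjugated diene and a very stable small molecule would make the step exothermic, so the transition state should come early. The forecaster guessed the barrier from what loss of carbon dioxide from a bicyclic lactone should cost.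

Now to the calculation, with two conventions: barriers are counted from the minimum at the reactant end of the path; unless something else is named they are given in electronic energy, in the gas phase, at B3LYP-D3(BJ)/def2-SVP, and bond orders are Wiberg bond orders in the IAO basis.

Watch C1-C5 and C9-O8 along the path: 3% into the stretch of the path in which the bonds change, the electronic energy at B3LYP-D3(BJ)/def2-SVP in the gas phase stands at 8.1 kcal/mol above the minimum at the reactant end of the path; C1-C5 is 1.55 Å long (bond order 0.88), C9-O8 is 1.63 Å long (0.80).

Where does the transition state lie? The transition state comes at 50% of the stretch of the path in which the bonds change.

For C1-C5 and C9-O8 at that point, 50% into the stretch of the path in which the bonds change, the electronic energy at B3LYP-D3(BJ)/def2-SVP in the gas phase stands at 28.9 kcal/mol above the minimum at the reactant end of the path; C1-C5 is 1.83 Å long (bond order 0.55), C9-O8 is 2.11 Å long (0.30).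

Do the two bonds change together or one after the other? The blind forecast that C9-O8 would change before C1-C5 along the path holds: along the path C1-C5 lags behind C9-O8.

C9-O8 is half changed at 39% of the stretch of the path in which the bonds change, and C1-C5 is half changed at 56% of that stretch.

As for the number of stages, the blind forecast that the path would run in one stage holds: the path has a single stage.

The blind forecast that the transition state would be early does not hold: judged by how far the bond changes have come at the transition state, 53% on average (under 40% early, over 60% late), the transition state is central; the per cent of the stretch says where it lies on the way, which is another measure.

The calculation puts the climb to that saddle point at a barrier of 35.8 kcal/mol in electronic energy above the minimum at the reactant end of the path at ωB97M-V/def2-TZVP//B3LYP-D3(BJ)/def2-SVP in the gas phase.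

Beside it stands a barrier of 28.9 kcal/mol in electronic energy above the minimum at the reactant end of the path at B3LYP-D3(BJ)/def2-SVP in the gas phase.

The blind forecast of 33.0 kcal/mol for the barrier in electronic energy above the minimum at the reactant end of the path at B3LYP-D3(BJ)/def2-SVP in the gas phase came out 4.1 kcal/mol too high.

At 50% of the stretch of the path in which the bonds change the path is not yet at its end: the energy there lies 44.6 kcal/mol above the minimum at the product end of the path.

For the whole step the calculation finds a reaction energy in electronic energy between the minima at the two ends of the path at B3LYP-D3(BJ)/def2-SVP in the gas phase that comes to -15.7 kcal/mol.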